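Begin with what the drawing itself can tell: `CCc1nn(-c2c(Cl)cc(Cl)cc2Cl)c2nc([CH:2]=[CH2:8])[nH]c(=O)c12.C[CH:4]C>>CCc1nn(-c2c(Cl)cc(Cl)cc2Cl)c2nc([CH:2][CH2:8][CH:4](C)C)[nH]c(=O)c12`. C8 is a terminal methylene carbon, double-bonded to C2. C2 carries one hydrogen and is joined to a ring carbon that stands between two ring nitrogens, one of which bears a hydrogen. The ethyl group, the carbonyl group and the trichlorophenyl group lie elsewhere on the ring system, bonded to neither C2 nor C8. C4 is the central carbon of the isopropyl radical, with two methyl groups and one hydrogen on it.

The drawing shows an addition of a carbon radical to the methylene end of a vinyl arene.

Between the two sides of the drawing, C8-C4 forms and C8-C2 becomes a single bond. In the product, C2 is the radical carbon. The drawing says nothing about the saddle point, so what has to be known? How far apart are C8 and C4 there? Does C8-C2 differ from its length in the reactant? What does the step cost, and where does it finish?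

Take the new bond: the optimised structures give a C8-C4 separation of 2.37 Å at the saddle point, and C8-C4 measuring 1.55 Å at the end of the path. For the bond between C8 and C2, the calculation finds C8-C2 at 1.33 Å at the reactant end, C8-C2 measuring 1.35 Å at the transition state and C8-C2 measuring 1.48 Å at the path's end.

That leaves the energies, and a sceptic asks what kind they are. For all of them, gas-phase free energy (298 K, 1 atm, low modes after Grimme) is meant, counted from the two partners' complex. The source of the energies and structures is a neural network potential named OrbMol v2.

How high, then, is the climb? The addition faces a 5.5 kcal/mol barrier. And the balance of the step? It closes with a -23.4 kcal/mol reaction energy between the minima at either end. A single conformer and arrangement of the partners was followed, and a lower one may exist. The potential imitates ωB97M-V/def2-TZVPD.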